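What can be read off the drawn structures alone? The alkene `[CH2:4]=[CH2:1]` carries only hydrogens on C1 and C4. Its partner `CC1(C)[NH:6][N:5]1[CH2:9]N` is a three-membered ring of one carbon and two nitrogens; the ring carbon bears two methyl groups, N6 bears H6, and N5 bears the methylene C9, which in turn holds an amino group. The products are `[CH3:4][CH2:1][CH2:9]N` and `CC1(C)[N:6]=[N:5]1`. Setting the two sides next to each other, C4-H6 forms and C9-C1 forms, N6-H6 breaks and N5-C9 breaks, N5-N6 rises to a double bond, and C1-C4 drops to a single bond. The reacting atoms make a ring of six at the saddle point.

What would one anticipate with no numbers at hand? The forecaster reasoned that a hydrogen has no directional lobes and could bridge a nitrogen and a carbon cheaply. It reasoned that a saturated carbon should be much harder to hand over, since it would have to bridge two atoms with a single orbital while keeping three other substituents. The forecaster thought the amino lone pair might help somewhat. It expected the carbon transfer to set the barrier and the barrier to be high for that reason. The forecaster concluded that the new bond to hydrogen should be the further along of the two forming bonds, noticeably shortened, and that the new carbon-carbon contact should remain long.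

The RGD1 data set reports no path followed from this saddle point at a DFT level; it assigned the saddle point to this reaction with a trained classifier. The saddle point and the energies are the set's: electronic energies at B3LYP-D3/TZVP in the gas phase, each side as the set optimised it, each molecule on its own. Ours, at B3LYP-D3(BJ)/def2-SVP on the set's geometries, are the bond orders (Wiberg, IAO basis) and the IAO charges.

How long are the four forming and breaking bonds? The optimised saddle point has lengths of 1.33 Å for C4-H6 and 2.63 Å for C9-C1 and 1.31 Å for N6-H6 and 2.40 Å for N5-C9 at the transition state. On the hydrogen contact, the forecast of 1.45 Å for C4-H6 is 0.12 Å longer than the calculated value and counts as a hit. For the carbon contact the check is plain: the forecast of 2.15 Å for C9-C1 is 0.48 Å shorter than the calculated value.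

Lengths of different kinds of bond are hard to set side by side, so what do the bond orders say? The bond order of C4-H6 at the transition state, 0.45, is larger than that of C9-C1, 0.31. The blind forecast that C4-H6 would be further along than C9-C1 at the transition state holds: at the transition state, C4-H6 is further along than C9-C1. Among the breaking bonds, the bond order of N5-C9 at the transition state, 0.29, is smaller than that of N6-H6, 0.44. As shares of each bond's change, N5-C9 has made 70% of its change in bond order at the transition state, and C9-C1 has made 31% of its change in bond order. Where does that place the saddle point between the two sides? On average the four forming and breaking bonds stand at 50% of their change in bond order, and this is a central transition state.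

How high is the climb? The calculation finds a barrier above the separate reactants that comes to 73.2 kcal/mol. Against that number, the blind forecast of 45.0 kcal/mol for the barrier lies 28.2 kcal/mol under the calculated value. How do the two sides compare? The step has a -11.7 kcal/mol reaction energy. The way back then faces an 84.9 kcal/mol reverse barrier above the separate products.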